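How much of the new ring bond exists at the moment this chain crosses its transition state? Here is the step as drawn: `CCOC(=O)/[CH:1]=[CH:9]\[CH:8]=[CH:6]/[CH:5]=[C:3]=O>>CCOC(=O)[C@H:1]1[CH:9]=[CH:8][CH:6]=[CH:5][C:3]1=O`. As drawn, from left to right, this step is a six-electron ring closure of a dienylketene to a cyclohexa-2,4-dienone.

Start with the structures. C3 is the ketene carbon: it carries the oxygen and is double-bonded to C5. At the other end of the chain stands C1, which bears the ester group and is double-bonded to C9. In the product these two carbons are joined, so C3-C1 forms. The ring drawn in the product has six atoms. What happens along the chain? C3-C5, C6-C8 and C9-C1 each drops to a single bond, while C5-C6 and C8-C9 each rises to a double bond.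

That leaves you with three questions. How long is the new contact at the saddle point? Do the other bonds keep pace with it? What charge do its two ends carry?

Take the distance. The optimised transition state has a C3-C1 distance of 2.32 Å at the transition state, set against a C3-C1 distance of 1.55 Å at the product end of the path. This structure is s-cis: the oxygen of the non-reacting carbonyl group on C1 stands on the same side of its bond to C1 as the double bond C9-C1.

Now for the electrons, and a word on the measures: the charges are IAO charges and the bond orders are of Wiberg's kind, in the IAO basis, at B3LYP-D3(BJ)/def2-SVP. The new bond shows C3-C1 with a bond order of 0.25 at the transition state, and C3-C1 has made 25% of its change in bond order. And the chain? Two of its bonds show C5-C6 with a bond order of 1.33 and C8-C9 with a bond order of 1.35. The other three show C3-C5 with a bond order of 1.43, C6-C8 with a bond order of 1.48 and C9-C1 with a bond order of 1.46.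

What about the charges? The ketene carbon has 0.47 e on C3 at the reactant end of the path and 0.41 e on C3 at the transition state. Its partner has -0.22 e on C1 at the reactant end of the path and -0.26 e on C1 at the transition state.

Where does that put the saddle point between reactant and product? Here the transition state is early, and the path runs in one stage.

Now the energies: what follows is enthalpy at ωB97M-V/def2-TZVP on geometries from B3LYP-D3(BJ)/def2-SVP in the gas phase wherever nothing else is named, with each barrier counted from the minimum at the reactant end of the path. How high is the climb? The calculation gives a barrier in enthalpy above the minimum at the reactant end of the path at ωB97M-V/def2-TZVP//B3LYP-D3(BJ)/def2-SVP in the gas phase that comes to 11.5 kcal/mol. And where does the step end? It ends with a reaction energy of -25.5 kcal/mol in enthalpy between the minima at the two ends of the path at ωB97M-V/def2-TZVP//B3LYP-D3(BJ)/def2-SVP in the gas phase.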